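`C1CC1C[C:1]1(CC2CC2)[N:3]=[N:2][CH2:4][S:6]1`

Two cyclopropylmethyl groups sit on C1 and two hydrogens on C4 in the step `C1CC1C[C:1]1(CC2CC2)[N:3]=[N:2][CH2:4][S:6]1>>C1CC1C[C-:1](CC1CC1)[S+:6]=[CH2:4].[N:2]#[N:3]`. The step drawn here, read from left to right, is a loss of dinitrogen from a 2,5-dihydro-1,3,4-thiadiazole to a reactive thiocarbonyl ylide, which goes on to a thiirane in the Barton-Kellogg olefination. The reactant `[CH2:4]1[N:2]=[N:3][C:1](CC2CC2)(CC2CC2)[S:6]1` is one neutral molecule, and its five-membered ring holds one sulfur, two nitrogens and two carbons. N2 and N3 are joined by a double bond, and each nitrogen has one further ring bond, N2 to C4 and N3 to C1. Neither nitrogen carries a hydrogen or any other group. Those two further bonds are the ones that break: C4-N2 is lost, and N3-C1 is lost, in the same step. No pair of atoms that is unbonded in the reactant is bonded on the product side. That side holds two molecules. One is dinitrogen, `[N:2]#[N:3]`, built from N2 and N3, with N2-N3 drawn as a triple bond. The other is `[CH2:4]=[S+:6][C-:1](CC1CC1)CC1CC1`, in which the five-membered ring is gone and C4-S6 rises to a double bond. S6 there bears a formal positive charge and C1 a formal negative charge, and these two charges cancel, so the molecule is neutral overall. C1 has three bonds in that molecule, all to non-hydrogen atoms, where the reactant gave it four. Throughout this class one molecule becomes two; the level is B3LYP-D3(BJ)/def2-SVP in the gas phase, for geometries and harmonic frequencies too; the two reaction energies told here are taken between the separate, relaxed molecules of the two sides, as the product side's energy less the reactant side's; 298.15 K, every species an ideal gas at 1 atm; the entropy term means minus the temperature times the entropy of the product side less that of the reactant side, so lost entropy shows as a plus. This step's reaction energy: 15.2 kcal/mol in electronic energy, -0.9 kcal/mol in free energy; the correction is -16.1 kcal/mol. -12.8 kcal/mol is the entropy term by itself: splitting one molecule into two trades vibration for translation and rotation; beside the entropy term stands -3.3 kcal/mol of zero-point energy and thermal enthalpy. For the 8,900 computed steps of whatever class in which one molecule becomes two, the largest with 27 non-hydrogen atoms, the middle one of the corrections is -15.2 kcal/mol; four in five stay between -17.1 kcal/mol and -13.4 kcal/mol; where no class is known, the rule by the count of molecules serves: take 15.2 kcal/mol off the electronic reaction energy and keep a margin of 1.9 kcal/mol. The margin is too narrow for some kinds of splitting, though, which take off about 18 kcal/mol. In this one class 36 steps are counted: median correction -15.4 kcal/mol, four fifths of them between -16.4 kcal/mol and -14.7 kcal/mol; the step told here stands inside that range. Knowing the class sharpens the estimate: take 15.4 kcal/mol off the electronic reaction energy of a further step to reach the one in free energy, margin 1.0 kcal/mol, that range's farthest reach from its median, which covers at least four in five of the counted steps; neither margin says how accurate a reaction energy is at this level: each measures the spread of the correction. For this step the estimate by the count of molecules is 0.0 kcal/mol, the computed value -0.9 kcal/mol: 0.9 kcal/mol away, inside the count's margin of 1.9 kcal/mol. With the class's median instead, 15.2 kcal/mol less 15.4 kcal/mol makes -0.2 kcal/mol, 0.7 kcal/mol away from the computed -0.9 kcal/mol, inside the class's margin of 1.0 kcal/mol; here the class's rule comes nearer. With the geometries unchanged, a better level, ωB97M-V/def2-TZVP, gives this step an electronic reaction energy of +9.2 kcal/mol.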